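Notes to self on this ring closure. The reactant is `[H]/N=C/C(C)N=C=O`, with labels `[H]/[N:9]=[CH:3]/[CH:1](C)[N:6]=[C:7]=O`. C1 is a saturated carbon that carries a methyl group, the hydrogen H1, the imine carbon C3 and the isocyanate nitrogen N6. C3 is doubly bonded to N9, and N9 bears one hydrogen. N6 is doubly bonded to C7, and C7 also carries the oxygen. The product is `C[C:1]1=[N:6][C:7](=O)[NH:9][CH2:3]1`, a five-membered ring made of C1, N6, C7, N9 and C3.

Reading the drawn structures side by side gives the list of changes. N9-C7 forms, and this closes the ring. C1-H1 breaks and C3-H1 forms, so the hydrogen moves between two neighbouring carbons. C1-N6 rises to a double bond. C7-N6 drops to a single bond, and C3-N9 drops to a single bond. With H1 counted in, the reacting atoms form a ring of six atoms at the transition state.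

What would one expect from the structures alone? The forecaster reasoned that attack of the nitrogen lone pair on the isocyanate carbon should be the easy part. It reasoned that the short chain would hold the two atoms near each other. The forecaster thought the hydrogen shift would be the costly part, since a hydrogen bridging two carbons should demand much energy. It reasoned that ring closure would make C3 hungry for electrons and would let N6 push electrons toward C1, so that the shift would be prepared but still expensive. The forecaster therefore expected a single saddle point with N9-C7 changing before C3-H1. It expected the saddle to be dominated by the migrating hydrogen and hence to be late. It also expected the path to run in two stages, closure and then hydrogen transfer.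

Conventions before any number: the level is B3LYP-D3(BJ)/def2-SVP in the gas phase and the energies are given in electronic energy, unless something else is named; a barrier is counted from the minimum at the reactant end of the path. Also, bond orders are Wiberg bond orders in the IAO basis and charges are IAO charges.

Now along the path, starting at the reactant end, where the thing to look at is the distance between N9 and C7 and where H1 sits. 1% into the stretch of the path in which the bonds change, the electronic energy at B3LYP-D3(BJ)/def2-SVP in the gas phase stands at 7.2 kcal/mol above the minimum at the reactant end of the path; C3-H1 is 2.08 Å long (bond order 0.01), N9-C7 is 2.11 Å long (0.19), C1-H1 is 1.11 Å long (0.89).

How do the three bonds share out the stretch that comes next? For the ring bond, N9-C7 reaches half of its change at 41% of the stretch of the path in which the bonds change. For the two bonds to hydrogen, C1-H1 reaches half of its change at 75% of that stretch, and C3-H1 reaches half of its change at 78% of that stretch. On the sequence: the blind forecast that N9-C7 would change before C3-H1 along the path holds: along the path C3-H1 lags behind N9-C7. For the hydrogen itself, along the path C1-H1 and C3-H1 change together.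

Where is the top? The transition state comes at 74% of the stretch of the path in which the bonds change. The thing to check there is how H1 stands between its two carbons while the ring bond sits beside it. 74% into the stretch of the path in which the bonds change, the electronic energy at B3LYP-D3(BJ)/def2-SVP in the gas phase stands at 28.8 kcal/mol above the minimum at the reactant end of the path; C3-H1 is 1.49 Å long (bond order 0.34), N9-C7 is 1.49 Å long (0.90), C1-H1 is 1.30 Å long (0.49). On the position of the saddle: the blind forecast that the transition state would be late does not hold: judged by how far the bond changes have come, the transition state is central. On the shape of the path: the forecast that the path would run in two stages does not hold: the path runs in one stage.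

How high is the climb? The calculation gives a barrier of 28.8 kcal/mol in electronic energy above the minimum at the reactant end of the path at B3LYP-D3(BJ)/def2-SVP in the gas phase. A single-point check on the same geometry gives a barrier of 27.5 kcal/mol in electronic energy above the minimum at the reactant end of the path at ωB97M-V/def2-TZVP//B3LYP-D3(BJ)/def2-SVP in the gas phase. On the height: the blind forecast of 36.0 kcal/mol for the barrier in electronic energy above the minimum at the reactant end of the path at B3LYP-D3(BJ)/def2-SVP in the gas phase came out 7.2 kcal/mol too high.

Finally the product end, where the question is where H1 has arrived and what the ring bond looks like. 96% into the stretch of the path in which the bonds change, the electronic energy at B3LYP-D3(BJ)/def2-SVP in the gas phase stands at 0.5 kcal/mol above the minimum at the reactant end of the path; C3-H1 is 1.15 Å long (bond order 0.83), N9-C7 is 1.43 Å long (1.07), C1-H1 is 1.77 Å long (0.05).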